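How high is the barrier of this step, and which number should I quote when several are going around?

Start with the drawing: `C/[CH:3]=[CH:5]/Cl.N#Cc1ccc([C:2](=[O:9])[O:1][OH:4])cc1>>C[C@@H:3]1[C@@H:5](Cl)[O:4]1.N#Cc1ccc([C:2]([OH:9])=[O:1])cc1`. C3 bears a methyl group, C5 bears a chlorine, and a double bond joins them. In the peracid, O4 is the outer oxygen: it carries H4 and is tied to O1, and O1 sits on the carbonyl carbon C2, whose other oxygen is O9. A cyano group stands on the benzene ring opposite that carbonyl. C3-O4, C5-O4 and H4-O9 must form, while O4-O1 and O4-H4 break, C3-C5 and C2-O9 drop to single bonds, and C2-O1 rises to a double bond. The new ring on the product side has three atoms. The step drawn here, read from left to right, is an epoxidation of an alkene by a peracid (the Prilezhaev reaction).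

What could one say before any calculation? The forecaster reasoned that the methyl group should help the alkene and that the chlorine should make it a poorer nucleophile. It thought the two would roughly cancel. It reasoned that the cyano group should make O4 more electrophilic. The forecaster concluded that the barrier would rest on this pairing of a mildly deactivated alkene with an activated peracid. For the reaction energy, the forecaster reasoned that the step should trade the weak oxygen-oxygen bond and the carbon-carbon pi bond for two strong carbon-oxygen sigma bonds and a carbonyl, though it was mistaken in counting the carbonyl, which only replaces the peracid's own. It expected the three-membered ring to offset only part of that gain. It reasoned that the chlorine on the ring should make the epoxide slightly less stable.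

Now for the numbers: energies are given in electronic energy at ωB97M-V/def2-TZVP//B3LYP-D3(BJ)/def2-SVP in the gas phase and a barrier is counted from the separated molecules, unless something else is named. The calculation puts the climb at a 23.2 kcal/mol barrier at ωB97M-V/def2-TZVP//B3LYP-D3(BJ)/def2-SVP in the gas phase, in electronic energy, above the separated molecules. The blind forecast of 16.0 kcal/mol for the barrier in electronic energy above the separated molecules at ωB97M-V/def2-TZVP//B3LYP-D3(BJ)/def2-SVP in the gas phase was 7.2 kcal/mol too low.

That is one number of several, so let us change the kind of energy, one term at a time. With zero-point energy the saddle point stands at a 23.2 kcal/mol barrier at ωB97M-V/def2-TZVP//B3LYP-D3(BJ)/def2-SVP in the gas phase, in electronic energy with zero-point energy, above the separated molecules. Enthalpy comes next, with a 23.1 kcal/mol barrier at ωB97M-V/def2-TZVP//B3LYP-D3(BJ)/def2-SVP in the gas phase, in enthalpy, above the separated molecules. Free energy follows, with a 34.4 kcal/mol barrier at ωB97M-V/def2-TZVP//B3LYP-D3(BJ)/def2-SVP in the gas phase, in free energy (harmonic, 1 atm), above the separated molecules. Going from electronic energy to free energy (harmonic, 1 atm) at B3LYP-D3(BJ)/def2-SVP in the gas phase raises the barrier, counted from the separated molecules, by 11.2 kcal/mol.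

The treatment of low modes after Grimme gives each vibration an entropy between that of a harmonic oscillator and that of a free rotor, closer to the rotor the softer the vibration, while zero-point energy and enthalpy stay harmonic. With that treatment the saddle point has a 36.0 kcal/mol barrier at ωB97M-V/def2-TZVP//B3LYP-D3(BJ)/def2-SVP in the gas phase, in free energy (low modes after Grimme, 1 atm), above the separated molecules. A change of standard state gives a 32.5 kcal/mol barrier at ωB97M-V/def2-TZVP//B3LYP-D3(BJ)/def2-SVP in the gas phase, in free energy (harmonic, 1 M), above the separated molecules. The low-mode counterpart is a 34.1 kcal/mol barrier at ωB97M-V/def2-TZVP//B3LYP-D3(BJ)/def2-SVP in the gas phase, in free energy (low modes after Grimme, 1 M), above the separated molecules.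

Then ask where the count starts. The calculation also has a 27.5 kcal/mol barrier at ωB97M-V/def2-TZVP//B3LYP-D3(BJ)/def2-SVP in the gas phase, in electronic energy, above the complex of the two partners. The same start in free energy gives a 28.5 kcal/mol barrier at ωB97M-V/def2-TZVP//B3LYP-D3(BJ)/def2-SVP in the gas phase, in free energy (harmonic, 1 atm), above the complex of the two partners. Counted from the complex of the two partners the barrier in electronic energy at B3LYP-D3(BJ)/def2-SVP in the gas phase is 6.4 kcal/mol higher than counted from the separated molecules. Keep basis-set superposition in mind: with a double-zeta basis, partners that sit close use each other's basis functions, so the complex and the saddle point both come out a few kcal/mol too low relative to the separated molecules.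

Last, where does the step lead? The path ends with a reaction energy of -57.3 kcal/mol at ωB97M-V/def2-TZVP//B3LYP-D3(BJ)/def2-SVP in the gas phase, in electronic energy, between the minima at the two ends of the path. The step shows a reaction energy of -53.1 kcal/mol at ωB97M-V/def2-TZVP//B3LYP-D3(BJ)/def2-SVP in the gas phase, in electronic energy, between the separate, relaxed molecules of the two sides. The geometry method has a reaction energy of -57.1 kcal/mol at B3LYP-D3(BJ)/def2-SVP in the gas phase, in electronic energy, between the minima at the two ends of the path. The blind forecast of -50.0 kcal/mol for the reaction energy in electronic energy between the separate, relaxed molecules of the two sides at ωB97M-V/def2-TZVP//B3LYP-D3(BJ)/def2-SVP in the gas phase was 3.1 kcal/mol too high.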